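`FC(F)(F)[C:6]#[CH:5].C[B:7](Br)[Br:3]`

Let us stand at the board and write down what has to happen: C5-B7 forms, C6-Br3 forms and B7-Br3 breaks. Drawn out, the reaction is `FC(F)(F)[C:6]#[CH:5].C[B:7](Br)[Br:3]>>C[B:7](Br)/[CH:5]=[C:6](/C(F)(F)F)[Br:3]`. The step drawn here, read from left to right, is a haloboration of an alkyne, boron and the halogen adding to one side over four centres. On the left stands the alkyne `[CH:5]#[C:6]C(F)(F)F`: C5 carries the hydrogen atom, C6 carries the trifluoromethyl group, and C5-C6 is drawn as a triple bond. Its partner is `C[B:7](Br)[Br:3]`, where B7 holds a methyl group and two bromine atoms, and Br3 is one of those two. On the right, in `C[B:7](Br)/[CH:5]=[C:6](\[Br:3])C(F)(F)F`, we find B7 bonded to C5 and Br3 bonded to C6, with C5-C6 now drawn as a double bond. B7 keeps its methyl group and its other bromine atom, and C6 keeps the trifluoromethyl group. So each of the two alkyne carbon atoms takes on one new partner, and the four atoms C5, C6, B7 and Br3 are the ones we have to watch.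

Two things are open for us: where the transition state lies on the way, and in what order the bonds change. We take each of them up as the path reaches it.

We settle our terms now. The level is B3LYP-D3(BJ)/def2-SVP in the gas phase, the energies are given in electronic energy and a barrier is counted from the complex of the two partners, unless something else is named. By bond order is meant the Wiberg bond order in the IAO basis, by charge the IAO charge.

Our eyes go to B7, and with it to C5-B7, C6-Br3 and B7-Br3. 1% of the way along the stretch of the path in which the bonds change, the electronic energy at B3LYP-D3(BJ)/def2-SVP in the gas phase lies 11.6 kcal/mol above the complex of the two partners; C5-B7 measures 2.45 Å (bond order 0.09), C6-Br3 measures 3.00 Å (0.01), B7-Br3 measures 1.94 Å (1.14).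

Where does the transition state lie? 25% of the stretch of the path in which the bonds change lies before the transition state. Does that make it early or late? Early or late is judged here by the bond orders: on average the three forming and breaking bonds have come 31% of their way at the transition state (early under 40%, late over 60%), which makes it early; the place on the way, in per cent of the stretch, is a second measure. How high does it stand? The calculation gives a barrier of 21.5 kcal/mol at B3LYP-D3(BJ)/def2-SVP in the gas phase, in electronic energy, above the complex of the two partners. Right beside it we write a barrier of 22.6 kcal/mol at ωB97M-V/def2-TZVP//B3LYP-D3(BJ)/def2-SVP in the gas phase, in electronic energy, above the complex of the two partners.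

At that same saddle point, which of the bonds has come further? C5-B7 is further along than C6-Br3 at the transition state, and at the transition state, C5-B7 is further along than B7-Br3.

Now we step back to the whole stretch. Along the path the bonds change in one stage. Do C6-Br3 and B7-Br3 change together or one after the other? Along the path C6-Br3 and B7-Br3 change together. Where along the stretch does each bond make its change? C5-B7 has made half of its change by 24% of the stretch of the path in which the bonds change; C6-Br3 has made half of its change by 40% of that stretch; B7-Br3 has made half of its change by 41% of that stretch.

We return to C5-B7, C6-Br3 and B7-Br3 once more. 99% of the way along the stretch of the path in which the bonds change, the electronic energy at B3LYP-D3(BJ)/def2-SVP in the gas phase lies 18.5 kcal/mol below the complex of the two partners; C5-B7 measures 1.57 Å (bond order 0.97), C6-Br3 measures 1.91 Å (0.99), B7-Br3 measures 2.93 Å (0.08). At 99% of that stretch the path is not yet at its end: the energy there lies 3.3 kcal/mol above the minimum at the product end of the path. For the step as drawn, the calculation finds a -21.8 kcal/mol reaction energy at B3LYP-D3(BJ)/def2-SVP in the gas phase, in electronic energy, between the minima at the two ends of the path.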